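`CC[C:6]1=[CH:8][C@@H:1](C)[C:7](=[O:4])[CH2:3]1`

The carbonyl carbon C7 is flanked by C1, which bears a methyl group, and by the methylene carbon C3. C3 is bonded in turn to C6, which bears an ethyl group and is double-bonded to C8. The step as drawn is `CC[C:6]1=[CH:8][C@@H:1](C)[C:7](=[O:4])[CH2:3]1>>CC[C:6](/[CH:8]=[CH:1]/C)=[CH2:3].[C-:7]#[O+:4]`. As drawn, from left to right, this step is a cheletropic loss of carbon monoxide from a cyclic ketone to a diene. Two bonds break, C1-C7 and C3-C7. C1-C8 and C6-C3 each rise to a double bond, C8-C6 drops to a single bond, and C7-O4 rises to a triple bond.

The forecaster reasoned that the two strong bonds to C7 must stretch considerably before the diene conjugation and the triple bond of carbon monoxide pay back the cost. The methyl group on C1 should ease that climb by stabilising partial radical or charge character at C1. The forecaster judged the trade of bonds to be roughly even in bond energy. The forecaster expected an uphill step on the electronic surface, eased by the alkyl substitution on the diene.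

For a figure on this climb, energies are given in electronic energy at ωB97M-V/def2-TZVP//B3LYP-D3(BJ)/def2-SVP in the gas phase, unless something else is named, and a barrier is counted from the reactant at its lowest located minimum. The calculation finds a 55.6 kcal/mol barrier in electronic energy above the reactant at its lowest located minimum at ωB97M-V/def2-TZVP//B3LYP-D3(BJ)/def2-SVP in the gas phase. The blind forecast of 48.0 kcal/mol for the barrier in electronic energy above the reactant at its lowest located minimum at ωB97M-V/def2-TZVP//B3LYP-D3(BJ)/def2-SVP in the gas phase came out 7.6 kcal/mol too low. The path also has a starting point of its own, the minimum at its reactant end. On that footing the step carries a 55.2 kcal/mol barrier in electronic energy above the minimum at the reactant end of the path at ωB97M-V/def2-TZVP//B3LYP-D3(BJ)/def2-SVP in the gas phase.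

The same geometries can be taken through other levels. The barrier in electronic energy above the reactant at its lowest located minimum in the gas phase, always with the saddle point and the minima on both sides as optimised at B3LYP-D3(BJ)/def2-SVP, comes to 52.8 kcal/mol at B3LYP-D3(BJ)/def2-SVP, 57.9 kcal/mol at ωB97X-D/6-311+G(d,p), 61.4 kcal/mol at ωB97X-D/def2-SVP, 57.5 kcal/mol at ωB97X-D/def2-TZVP and 55.6 kcal/mol at ωB97M-V/def2-TZVP. Each of these values can also be read as a shift against the level that produced the geometries. In electronic energy in the gas phase, the change from B3LYP-D3(BJ)/def2-SVP to ωB97X-D/def2-SVP//B3LYP-D3(BJ)/def2-SVP raises the barrier, counted from the reactant at its lowest located minimum, by 8.7 kcal/mol, and in electronic energy in the gas phase, the change from B3LYP-D3(BJ)/def2-SVP to ωB97X-D/def2-TZVP//B3LYP-D3(BJ)/def2-SVP raises the barrier, counted from the reactant at its lowest located minimum, by 4.7 kcal/mol. Likewise, in electronic energy in the gas phase, the change from B3LYP-D3(BJ)/def2-SVP to ωB97X-D/6-311+G(d,p)//B3LYP-D3(BJ)/def2-SVP raises the barrier, counted from the reactant at its lowest located minimum, by 5.2 kcal/mol.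

A surrounding continuum is the final setting to vary. Going from the gas phase to a conductor-like polarizable continuum model of toluene at B3LYP-D3(BJ)/def2-SVP, in electronic energy, raises the barrier, counted from the reactant at its lowest located minimum, by 1.1 kcal/mol, and going from the gas phase to the SMD (solvation model based on density) continuum model of toluene at B3LYP-D3(BJ)/def2-SVP, in electronic energy, raises the barrier, counted from the reactant at its lowest located minimum, by 2.7 kcal/mol. In the same way, going from the gas phase to a conductor-like polarizable continuum model of acetonitrile at B3LYP-D3(BJ)/def2-SVP, in electronic energy, raises the barrier, counted from the reactant at its lowest located minimum, by 2.0 kcal/mol, and going from the gas phase to the SMD (solvation model based on density) continuum model of acetonitrile at B3LYP-D3(BJ)/def2-SVP, in electronic energy, raises the barrier, counted from the reactant at its lowest located minimum, by 3.5 kcal/mol.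

What remains is where the step leads. The path closes with a reaction energy in electronic energy between the minima at the two ends of the path at ωB97M-V/def2-TZVP//B3LYP-D3(BJ)/def2-SVP in the gas phase that comes to 24.2 kcal/mol. Beside it stands a reaction energy in electronic energy between the separate, relaxed molecules of the two sides at ωB97M-V/def2-TZVP//B3LYP-D3(BJ)/def2-SVP in the gas phase that comes to 24.3 kcal/mol. The blind forecast of 9.0 kcal/mol for the reaction energy in electronic energy between the separate, relaxed molecules of the two sides at ωB97M-V/def2-TZVP//B3LYP-D3(BJ)/def2-SVP in the gas phase came out 15.3 kcal/mol too low.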